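Two bonds have to change in `C[O:2][C:4][CH2:8]c1ccccc1Cl>>C[O:2]/[CH:4]=[CH:8]\c1ccccc1Cl`: H8-C4 forms and H8-C8 breaks. On the left, C4 has just two bonds, one to O2 and one to C8, and the methoxy group sits on it through O2. C8 holds the chlorophenyl ring and two hydrogens, of which H8 is one. On the right, H8 has moved across to C4 and C8-C4 rises to a double bond, with the ring still on C8 and O2 still on C4.

The step drawn here, read from left to right, is a 1,2-shift of hydrogen in a singlet carbene.

A synthetic chemist asks how high this step is, and one saddle point can be quoted as several numbers. Which kind of energy is being quoted? Where does the count begin? How far does the number move from one choice to the next?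

What follows is electronic energy at ωB97M-V/def2-TZVP on geometries from B3LYP-D3(BJ)/def2-SVP in the gas phase wherever nothing else is named, with each barrier counted from the reactant at its lowest located minimum. On that basis the shift of H8 carries a barrier of 23.9 kcal/mol in electronic energy above the reactant at its lowest located minimum at ωB97M-V/def2-TZVP//B3LYP-D3(BJ)/def2-SVP in the gas phase.

Now add the vibrations, one correction at a time. The first correction brings a barrier of 21.5 kcal/mol in electronic energy with zero-point energy above the reactant at its lowest located minimum at ωB97M-V/def2-TZVP//B3LYP-D3(BJ)/def2-SVP in the gas phase. Enthalpy comes next, at a barrier of 21.3 kcal/mol in enthalpy above the reactant at its lowest located minimum at ωB97M-V/def2-TZVP//B3LYP-D3(BJ)/def2-SVP in the gas phase. For the same step, going from electronic energy to enthalpy at B3LYP-D3(BJ)/def2-SVP in the gas phase lowers the barrier, counted from the reactant at its lowest located minimum, by 2.6 kcal/mol.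

The free energy of activation is the gap in free energy between the saddle point and the starting minimum, the quantity that goes into the rate of a step. For free energy the calculation has a barrier of 21.7 kcal/mol in free energy (harmonic, 1 atm) above the reactant at its lowest located minimum at ωB97M-V/def2-TZVP//B3LYP-D3(BJ)/def2-SVP in the gas phase. Treating the low modes after Grimme brings a barrier of 21.7 kcal/mol in free energy (low modes after Grimme, 1 atm) above the reactant at its lowest located minimum at ωB97M-V/def2-TZVP//B3LYP-D3(BJ)/def2-SVP in the gas phase. Moving the standard state brings a barrier of 21.7 kcal/mol in free energy (low modes after Grimme, 1 M) above the reactant at its lowest located minimum at ωB97M-V/def2-TZVP//B3LYP-D3(BJ)/def2-SVP in the gas phase. The harmonic route to that standard state has a barrier of 21.7 kcal/mol in free energy (harmonic, 1 M) above the reactant at its lowest located minimum at ωB97M-V/def2-TZVP//B3LYP-D3(BJ)/def2-SVP in the gas phase.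

Where does the count begin? The path has a minimum of its own at its reactant end, and that is a second place to start. That start gives a barrier of 23.8 kcal/mol in electronic energy above the minimum at the reactant end of the path at ωB97M-V/def2-TZVP//B3LYP-D3(BJ)/def2-SVP in the gas phase.

Where does the step lead? The step has a -45.9 kcal/mol reaction energy in electronic energy between the minima at the two ends of the path at ωB97M-V/def2-TZVP//B3LYP-D3(BJ)/def2-SVP in the gas phase. The path shows a -49.6 kcal/mol reaction energy in electronic energy between the minima at the two ends of the path at B3LYP-D3(BJ)/def2-SVP in the gas phase.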